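The forecaster could see the two structures, the bonds that change, the level and the medium, and it could see no number of the calculation. The reaction as drawn is `Fc1ccc([N:3]=[N+:7]=[N-:1])cc1.C/[CH:6]=[CH:9]/CC#N>>C[C@H:6]1[N:1]=[N:7][N:3](c2ccc(F)cc2)[C@@H:9]1CC#N`. As drawn, from left to right, this step is a 1,3-dipolar cycloaddition of an azide to an alkene. Partner A is `[N-:1]=[N+:7]=[N:3]c1ccc(F)cc1`, which bears N1, N3 and N7, and partner B is `C/[CH:6]=[CH:9]/CC#N`, which bears C6 and C9. In partner A, N3 carries the para-fluorophenyl ring, N7 stands in the middle of the nitrogen chain and N1 stands at its open end. In partner B, C6 and C9 are the two alkene carbons. C6 carries the methyl group and C9 carries the cyanomethyl group. Two bonds form, N3-C9 and N1-C6. C9-C6 drops to a single bond, and N3-N7 drops to a single bond as well. The atoms N1, N7, N3, C9 and C6 close a five-membered ring in the product.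

The forecaster reasoned that the cyano group would reach the double bond by induction alone. It judged that partner B would fall short of a true electron-poor alkene. It also judged that the fluorine would leave partner A essentially a plain aryl azide. The forecaster reasoned that neither partner would be strongly polarized, and it reasoned that the frontier orbital gaps would be large in both directions. Bending the linear azide should cost energy, and losing the alkene double bond should cost energy too. The forecaster concluded that these costs would fix the barrier above the complex of the two partners.

For the new bonds, the forecaster mistook the terminal nitrogen N1 for the more nucleophilic end, which in an azide is the substituted nitrogen, N3. It reasoned that the cyanomethyl group would leave C9 slightly more electron-poor than C6, but this is probably mistaken, as such a group tends to leave the far carbon, C6, the more electron-poor one. The forecaster inferred that N1-C6 would be somewhat shorter than N3-C9 at the transition state. Both bonds were expected to stay well above their final lengths there. The forecaster expected a step that releases energy, though not strongly. It concluded from that energy release, that barrier and those lengths that the transition state would be central, neither early nor late.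

Now the energies. Unless the sentence names something else, read every energy as electronic energy at ωB97M-V/def2-TZVP on geometries from B3LYP-D3(BJ)/def2-SVP in the gas phase and every barrier as measured from the complex of the two partners. The first question is what the two partners pay to reach the transition state. The electronic distortion energy of partner B at B3LYP-D3(BJ)/def2-SVP in the gas phase, 9.5 kcal/mol, is smaller than that of partner A, 23.7 kcal/mol. The interaction between the partners enters the balance next. The 23.7 kcal/mol of electronic energy to distort partner A, the 9.5 kcal/mol of electronic energy to distort partner B and the electronic interaction energy of -20.2 kcal/mol between them add up to the barrier of 13.0 kcal/mol in electronic energy above the separated molecules at B3LYP-D3(BJ)/def2-SVP in the gas phase. The second reference point gives a barrier of 26.1 kcal/mol in electronic energy above the complex of the two partners at ωB97M-V/def2-TZVP//B3LYP-D3(BJ)/def2-SVP in the gas phase. The blind forecast of 24.0 kcal/mol for the barrier in electronic energy above the complex of the two partners at ωB97M-V/def2-TZVP//B3LYP-D3(BJ)/def2-SVP in the gas phase proved 2.1 kcal/mol too low. The whole step comes with a reaction energy that comes to -22.9 kcal/mol in electronic energy between the minima at the two ends of the path at ωB97M-V/def2-TZVP//B3LYP-D3(BJ)/def2-SVP in the gas phase. The path runs in one stage.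

The geometry comes next, and the saddle point has a single imaginary frequency of 389i cm-1. The optimised structure has N3-C9 measuring 2.17 Å at the transition state. The forecast of 2.30 Å for N3-C9 proved 0.13 Å too long, which counts as a hit. The same structure has N1-C6 measuring 2.09 Å. The forecast of 2.15 Å for N1-C6 proved 0.06 Å too long, which counts as a hit. For comparison, the path finishes with N3-C9 measuring 1.46 Å at the product end of the path and N1-C6 measuring 1.48 Å.

How far have the bonds come at the saddle point? Charges are IAO charges and bond orders are Wiberg bond orders in the IAO basis, at B3LYP-D3(BJ)/def2-SVP. The two new bonds have a bond order of 0.32 for N3-C9 at the transition state and a bond order of 0.39 for N1-C6. Among the bonds of the partners, the calculation has a bond order of 1.37 for N3-N7, a bond order of 1.50 for C9-C6 and a bond order of 2.09 for N1-N7. N3-C9 has covered 33% of the way to its product bond order, and N1-C6 has covered 40% of the way to its product bond order. On average the two forming bonds stand at 36% of their change in bond order. The blind forecast that the transition state would be central does not hold: this is an early transition state.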